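Question: how does `C/N=[NH+]/C(=C\[O-])N=C=O` close to `Cn1[nH]c(C=O)nc1=O`, how high is the barrier, and where along the path does the saddle point lie?

The forecaster thought at once of a ring closure. It reasoned that the lone pair on the methyl-bearing nitrogen would add to the central carbon of the isocyanate group. The forecaster pictured the remaining changes as a shift of pi electrons that would carry the negative charge of the enolate oxygen away and leave an aldehyde. The forecaster argued that a reactant with separated formal charges should release much energy on becoming a neutral, conjugated ring, and that such a step should have its saddle point close to the reactant. It reasoned that the isocyanate carbon would take up a nucleophile readily. The forecaster assumed that the positive nitrogen next to the attacking one would damp the attack, and that the isocyanate group would have to bend. It expected these costs to keep the barrier from vanishing. The forecaster concluded that the barrier should be small, that the new bond should still be long at the saddle point, and that the transition state should be early.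

Now the structures with their labels: `C/[N:1]=[NH+:9]/[C:8](=C\[O-])[N:6]=[C:2]=O>>C[n:1]1[c:2](=O)[n:6][c:8](C=O)[nH:9]1`. The reactant is an open chain with a positive formal charge on N9 and a negative one on the enolate oxygen. The product is a five-membered ring of three nitrogen and two carbon atoms, and it carries no formal charge. One bond forms, N1-C2, and no bond breaks. N9 keeps its hydrogen.

The question of geometry is how close the two ends have come at the top of the path. The optimised saddle point has N1-C2 at 2.11 Å at the transition state, and the ring once closed has N1-C2 at 1.42 Å at the product end of the path. On this distance, the blind forecast of 2.05 Å for N1-C2 at the transition state was 0.06 Å too short, which counts as a hit.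

Bond orders tell how far the electrons have moved; the charges are IAO charges and the bond orders are of Wiberg's kind, in the IAO basis, at B3LYP-D3(BJ)/def2-SVP. The calculation finds a bond order of 0.31 for N1-C2 at the transition state, and N1-C2 stands at 24% of its change in bond order. Around the ring it shows a bond order of 1.62 for C2-N6, a bond order of 1.20 for C8-N6 and a bond order of 1.30 for N1-N9. In the course of the path, the path runs in one stage. As to the place of the saddle point, the blind forecast that the transition state would be early holds: the saddle point is early.

The energies remain, and here unless something else is named, an energy here is an electronic energy at ωB97M-V/def2-TZVP on geometries from B3LYP-D3(BJ)/def2-SVP in the gas phase, and a barrier is counted from the minimum at the reactant end of the path. The closure comes with a reaction energy in electronic energy between the minima at the two ends of the path at ωB97M-V/def2-TZVP//B3LYP-D3(BJ)/def2-SVP in the gas phase that comes to -28.6 kcal/mol. The climb to the saddle point is a 1.8 kcal/mol barrier in electronic energy above the minimum at the reactant end of the path at ωB97M-V/def2-TZVP//B3LYP-D3(BJ)/def2-SVP in the gas phase. The blind forecast of 7.0 kcal/mol for the barrier in electronic energy above the minimum at the reactant end of the path at ωB97M-V/def2-TZVP//B3LYP-D3(BJ)/def2-SVP in the gas phase was 5.2 kcal/mol too high.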